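Look at `N[CH:2]([N:9]=[CH2:5])[C:8](=O)O` and at `[NH2+]=[CH:2][N:9]([C:8](=O)O)[CH2-:5]`, and ask what somebody would think who has only these two drawings. The forecaster pictured a shift of the carboxyl group from one atom to its neighbour. It reasoned that the carboxyl carbon would bridge the two atoms at the top of the path. The forecaster thought that the amino group next to the abandoned carbon would have to give up its lone pair to make that side tolerable. It reasoned that the receiving nitrogen could keep its double bond to the methylene end no longer, so that the electrons of that bond would end up on the terminal carbon. What would that mean for the energy? The forecaster judged that a product with separated charges should be very costly without any surroundings to help it, and it expected the barrier to go along with that cost. The forecaster argued that a carboxyl group should be a poor migrating group, so that the bridging would add no help of its own. And the geometry? The forecaster concluded that the saddle point should look like the product. It expected the departing bond to be well stretched and the new bond to be close to a finished single bond.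

Now read the drawings once more with the labels in hand. C2 carries the amino group, the imine nitrogen N9 and the carboxyl carbon C8. C2-C8 breaks, and C8-N9 forms. In the product N9 is joined to C2, C5 and C8, and the formal charges stand on the amino nitrogen and on C5.

Where do you start with the calculation? With the geometry of the saddle point, which has a single imaginary frequency of 494i cm-1. How long is the new bond there? The optimised structure has a C8-N9 distance of 1.52 Å at the transition state, and the same bond ends as a C8-N9 distance of 1.42 Å at the product end of the path. On that length, the blind forecast of 1.70 Å for C8-N9 at the transition state is 0.18 Å longer than the calculated value. Turn to the bond that goes. It begins as a C2-C8 distance of 1.54 Å at the reactant end of the path, and the saddle point shows a C2-C8 distance of 1.85 Å at the transition state. The forecast of 2.15 Å for C2-C8 is 0.30 Å longer than the calculated value.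

Lengths tell you where the atoms are; what do the electrons do? A word on the bookkeeping: charges are IAO charges and bond orders are Wiberg bond orders in the IAO basis, at B3LYP-D3(BJ)/def2-SVP. At the top of the path you find C8-N9 with a bond order of 0.75 at the transition state and C2-C8 with a bond order of 0.42. The imine bond is part of this too, as C5-N9 with a bond order of 1.50. How far along is each bond? In the calculation C8-N9 stands at 75% of its change in bond order, while C2-C8 stands at 54% of its change in bond order. As a single figure for the pair, on average the two forming and breaking bonds stand at 64% of their change in bond order. As to the place of the saddle point on the path, the blind forecast that the transition state would be late holds: the saddle point is late.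

That leaves the energy, and you need the convention for it: what follows is electronic energy at ωB97M-V/def2-TZVP on geometries from B3LYP-D3(BJ)/def2-SVP in the gas phase wherever nothing else is named, with each barrier counted from the minimum at the reactant end of the path. The two ends of the path are separated by a reaction energy of 44.7 kcal/mol in electronic energy between the minima at the two ends of the path at ωB97M-V/def2-TZVP//B3LYP-D3(BJ)/def2-SVP in the gas phase. How high is the climb? The migration of the carboxyl group comes with a barrier of 63.6 kcal/mol in electronic energy above the minimum at the reactant end of the path at ωB97M-V/def2-TZVP//B3LYP-D3(BJ)/def2-SVP in the gas phase. For this last item, the blind forecast of 62.0 kcal/mol for the barrier in electronic energy above the minimum at the reactant end of the path at ωB97M-V/def2-TZVP//B3LYP-D3(BJ)/def2-SVP in the gas phase lies 1.6 kcal/mol under the calculated value and counts as a hit.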